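A: The forecaster could see the two structures and the bonds that change, and it knew the level, the medium and what was asked. It could see no number of the calculation. The step as drawn is `C[N+:7](C)([CH2:1][C:6](Cl)=[CH2:5])[O-:8]>>C[N:7](C)[O:8][CH2:5][C:6](Cl)=[CH2:1]`.

B: What can be read off that drawing?

A: On the left, N7 carries a positive formal charge and two methyl groups, and it is bonded to O8, which carries a negative formal charge. N7 is also bonded to C1, C1 to C6, and C6 bears the chlorine and a double bond to C5. On the right, both formal charges are gone, C5-O8 forms and C1-N7 breaks. C5-C6 drops to a single bond, and C6-C1 rises to a double bond.

The step drawn here, read from left to right, is a [2,3]-Meisenheimer rearrangement of an allylic amine oxide.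

B: What would somebody with only this drawing make of it?

A: The forecaster reasoned that the reactant carries separated charges on a weak nitrogen-oxygen bond. It reasoned that the neutral product with its ordinary carbon-oxygen single bond should make the step markedly exergonic. The forecaster concluded that the transition state should come early, with both partial bonds still long.

B: And the chlorine on C6?

A: The forecaster thought that it would withdraw electron density inductively. That should make C5 a slightly better acceptor for the oxygen and should lower the barrier a little.

B: Did all of that end in figures?

A: The forecaster guessed one figure for the barrier in free energy. It guessed one more for each of the two partial bonds at the transition state.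

B: Then on to the calculation. What does the saddle point look like?

A: The path runs in one stage, and the saddle point has a single imaginary frequency of 193i cm-1. Of the stretching of the two forming and breaking bonds in the imaginary mode, C5-O8 makes up 64%.

B: Take the bond that breaks.

A: The computed path opens with a C1-N7 distance of 1.54 Å at the reactant end of the path and reaches a C1-N7 distance of 2.17 Å at the transition state. The forecast of 2.10 Å for C1-N7 was 0.07 Å too short, which counts as a hit.

B: Now the bond that forms.

A: The optimised structures give a C5-O8 distance of 1.41 Å at the product end of the path and a C5-O8 distance of 2.16 Å at the transition state. The forecast of 2.05 Å for C5-O8 was 0.11 Å too short, which counts as a hit.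

B: How far along are the two bonds in electronic terms?

A: The bond orders are of Wiberg's kind, in the IAO basis and the charges are IAO charges, at B3LYP-D3(BJ)/def2-SVP. The saddle point has a bond order of 0.32 for C5-O8 at the transition state and a bond order of 0.34 for C1-N7. Between the carbons of the chain it has a bond order of 1.41 for C6-C1 and a bond order of 1.51 for C5-C6. C5-O8 stands at 32% of its change in bond order, and C1-N7 stands at 61% of its change in bond order. On average the two forming and breaking bonds stand at 46% of their change in bond order. The blind forecast that the transition state would be early does not hold: the transition state is central.

B: Which of the two bonds moves first along the path?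

A: Along the path C1-N7 changes before C5-O8, and the computed saddle point has a synchronicity of 0.68 at the transition state.

B: Where does the charge go on the way up?

A: On the oxygen, the calculation has O8 with a charge of -0.70 e at the reactant end of the path and O8 with a charge of -0.45 e at the transition state. On the nitrogen, the path runs from N7 with a charge of 0.29 e at the reactant end of the path to N7 with a charge of 0.17 e at the transition state.

B: That leaves the energies. How high is the climb?

A: Energies are given in free energy (low modes after Grimme, 1 atm) at ωB97M-V/def2-TZVP//B3LYP-D3(BJ)/def2-SVP in the gas phase and a barrier is counted from the reactant at its lowest located minimum, unless something else is named. Across the whole step the calculation finds a -14.6 kcal/mol reaction energy at ωB97M-V/def2-TZVP//B3LYP-D3(BJ)/def2-SVP in the gas phase, in free energy (low modes after Grimme, 1 atm), between the reactant and the product, each at its lowest located minimum. On the geometries optimised at B3LYP-D3(BJ)/def2-SVP, the saddle point's and those of the minima on both sides, the barrier in free energy (low modes after Grimme, 1 atm) above the reactant at its lowest located minimum in the gas phase comes to 9.2 kcal/mol at B3LYP-D3(BJ)/def2-SVP, 21.4 kcal/mol at M06-2X/6-311+G(d,p), 19.3 kcal/mol at M06-2X/6-31G(d), 11.9 kcal/mol at PBE0-D3(BJ)/def2-SVP and 20.2 kcal/mol at ωB97M-V/def2-TZVP. The blind forecast of 21.0 kcal/mol for the barrier in free energy (low modes after Grimme, 1 atm) above the reactant at its lowest located minimum at ωB97M-V/def2-TZVP//B3LYP-D3(BJ)/def2-SVP in the gas phase was 0.8 kcal/mol too high, which counts as a hit.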